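The first thought on seeing `C[C:8]#[N+:2][CH2-:1].c1cncc([C:7]#[CH:9])c1>>C[C:8]1=[N:2][CH2:1][C:7](c2cccnc2)=[CH:9]1` would go to the frontier orbitals of the two molecules. As drawn, from left to right, this step is a 1,3-dipolar cycloaddition of a nitrile ylide to an alkyne. Partner A is `[CH2-:1][N+:2]#[C:8]C`, which bears C1, N2 and C8, and partner B is `[CH:9]#[C:7]c1cccnc1`, which bears C7 and C9. As drawn, partner A is a chain of three heavy atoms in the order C8, N2, C1, with a methyl group on C8, a formal positive charge on N2 and a formal negative charge on C1. In partner B, C7 is joined to the pyridine ring and C9 carries the terminal hydrogen. The new bonds are C8-C9 and C1-C7, and no bond breaks in the drawing. The product is a five-membered ring that holds one nitrogen. Its ring has a carbon-nitrogen double bond and a carbon-carbon double bond, and C1 remains a methylene group between N2 and C7.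

Partner A should have a high-lying filled orbital, which the forecaster, probably mistakenly, took to be concentrated on its methylene end (in a simple nitrile ylide it is usually largest on the nitrile carbon, here C8), and the pyridyl group should lower the empty orbital of partner B. The forecaster reasoned that this frontier match would be good and that the barrier would be low. It reasoned too that little charge would have to move and that two strong sigma bonds would replace weaker pi bonds. The forecaster concluded that the transition state would be early. The two forming bonds were expected to differ in length. C7 should be the less electrophilic alkyne carbon, so the forecaster reasoned that C1-C7 would remain the longer contact. C9 should be the more electrophilic and more exposed end of the alkyne, and the forecaster concluded that C8-C9 would be the shorter contact.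

Now the calculation. The path runs in one stage. What separates the reacting ends at the saddle point? The optimised structure has a C8-C9 distance of 2.34 Å at the transition state. The forecast of 2.25 Å for C8-C9 proved 0.09 Å too short, which counts as a hit. The contact at the pyridyl-bearing carbon shows a C1-C7 distance of 2.68 Å. The forecast of 2.55 Å for C1-C7 proved 0.13 Å too short, which counts as a hit. The closed ring carries a C8-C9 distance of 1.47 Å at the product end of the path and a C1-C7 distance of 1.51 Å.

By bond order is meant the Wiberg bond order in the IAO basis, by charge the IAO charge, at B3LYP-D3(BJ)/def2-SVP. The new contacts at the saddle point carry a bond order of 0.24 for C8-C9 at the transition state and a bond order of 0.15 for C1-C7. Among the bonds already present in the partners, the same point has a bond order of 2.59 for C9-C7 and a bond order of 1.50 for C1-N2. How far have the new bonds come? C8-C9 stands at 20% of its change in bond order, and C1-C7 stands at 14% of its change in bond order. On average the two forming bonds stand at 17% of their change in bond order, and the structure has a synchronicity of 0.83 at the transition state. The blind forecast that the transition state would be early holds: the transition state is early.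

Next comes the movement of charge between the partners. Partner A has given up 0.17 e of charge at the transition state, and partner B has taken up 0.17 e of charge at the transition state. On the atom that meets C9, the path runs from C8 with a charge of -0.06 e at the reactant end of the path to C8 with a charge of 0.06 e at the transition state. The methylene end runs from C1 with a charge of -0.28 e at the reactant end of the path to C1 with a charge of -0.25 e at the transition state. The orbital energies of the partners include the HOMO of partner A at -5.3 eV at B3LYP-D3(BJ)/def2-SVP and the LUMO of partner B at -1.5 eV at B3LYP-D3(BJ)/def2-SVP. The gap from the HOMO of partner B to the LUMO of partner A at B3LYP-D3(BJ)/def2-SVP, 6.8 eV, is larger than the gap from the HOMO of partner A to the LUMO of partner B at B3LYP-D3(BJ)/def2-SVP, 3.9 eV.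

What remains is the energy of the step. For this, unless something else is named, an energy here is an electronic energy at ωB97M-V/def2-TZVP on geometries from B3LYP-D3(BJ)/def2-SVP in the gas phase and a barrier is counted from the complex of the two partners. Bringing the partners into their saddle-point shapes has its price, and the electronic distortion energy of partner B at B3LYP-D3(BJ)/def2-SVP in the gas phase, 5.3 kcal/mol, is smaller than that of partner A, 8.0 kcal/mol. The 8.0 kcal/mol of electronic energy to distort partner A, the 5.3 kcal/mol of electronic energy to distort partner B and the electronic interaction energy of -9.6 kcal/mol between them add up to the barrier of 3.7 kcal/mol in electronic energy above the separated molecules at B3LYP-D3(BJ)/def2-SVP in the gas phase. The climb from the complex comes out as an 8.6 kcal/mol barrier at B3LYP-D3(BJ)/def2-SVP in the gas phase, in electronic energy, above the complex of the two partners. One caution: in a basis of this size each partner borrows the other's basis functions once the two are close, which lowers the complex and the transition state by a few kcal/mol against the separated molecules (basis-set superposition). A continuum medium enters next: going from the gas phase to the SMD (solvation model based on density) continuum model of acetonitrile at B3LYP-D3(BJ)/def2-SVP, in electronic energy, moves the barrier, counted from the separated molecules, by 1.0 kcal/mol: the two values count as about the same. For the other solvent, going from the gas phase to the SMD (solvation model based on density) continuum model of toluene at B3LYP-D3(BJ)/def2-SVP, in electronic energy, moves the barrier, counted from the separated molecules, by 0.9 kcal/mol: the two values count as about the same. Between the two ends, the step as a whole comes to a reaction energy of -93.6 kcal/mol at ωB97M-V/def2-TZVP//B3LYP-D3(BJ)/def2-SVP in the gas phase, in electronic energy, between the minima at the two ends of the path. The final figure for the climb is an 11.4 kcal/mol barrier at ωB97M-V/def2-TZVP//B3LYP-D3(BJ)/def2-SVP in the gas phase, in electronic energy, above the complex of the two partners. The blind forecast of 8.0 kcal/mol for the barrier in electronic energy above the complex of the two partners at ωB97M-V/def2-TZVP//B3LYP-D3(BJ)/def2-SVP in the gas phase proved 3.4 kcal/mol too low.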